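What is the barrier of the step `COC(=O)[C:9]1(C(=O)OC)[CH2:2][N:8]1c1c(F)c(F)c(F)c(F)c1F>>COC(=O)[C-:9](C(=O)OC)[N+:8](c1c(F)c(F)c(F)c(F)c1F)=[CH2:2]`, and how far does that number differ from level to level on one set of geometries?

The bond C9-C2 breaks, and N8-C2 rises to a double bond. In the reactant, C9, C2 and N8 make up a three-membered ring; C9 carries two ester groups and N8 carries a benzene ring with five fluorine atoms. In the product that ring is open: C2 is a methylene end on N8, which bears a formal positive charge, and C9, still holding both ester groups, bears a formal negative charge. As drawn, from left to right, this step is a ring opening of an aziridine to an azomethine ylide.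

The saddle point and the minima on both sides were optimised at B3LYP-D3(BJ)/def2-SVP, and each further level is a single point on those geometries. Two questions stand open. How high does the saddle point lie above the reactant, and what does the open product cost? The level is B3LYP-D3(BJ)/def2-SVP in the gas phase and the energies are given in electronic energy, unless something else is named; a barrier is counted from the reactant at its lowest located minimum. The calculation finds a barrier in electronic energy above the reactant at its lowest located minimum at B3LYP-D3(BJ)/def2-SVP in the gas phase that comes to 33.2 kcal/mol. Opening the ring carries a reaction energy of 10.7 kcal/mol in electronic energy between the separate, relaxed molecules of the two sides at B3LYP-D3(BJ)/def2-SVP in the gas phase.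

What do the other levels give for both numbers? The first single point, which keeps the basis set of the optimisation and replaces its functional, yields a barrier in electronic energy above the reactant at its lowest located minimum at PBE0-D3(BJ)/def2-SVP//B3LYP-D3(BJ)/def2-SVP in the gas phase that comes to 37.1 kcal/mol. In electronic energy in the gas phase, the change from B3LYP-D3(BJ)/def2-SVP to PBE0-D3(BJ)/def2-SVP//B3LYP-D3(BJ)/def2-SVP raises the barrier, counted from the reactant at its lowest located minimum, by 3.9 kcal/mol. For the two ends of the step there is a reaction energy of 15.0 kcal/mol in electronic energy between the separate, relaxed molecules of the two sides at PBE0-D3(BJ)/def2-SVP//B3LYP-D3(BJ)/def2-SVP in the gas phase.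

The next single point differs from the optimisation in both parts, functional and basis set, and yields a barrier in electronic energy above the reactant at its lowest located minimum at ωB97X-D/6-311+G(d,p)//B3LYP-D3(BJ)/def2-SVP in the gas phase that comes to 40.1 kcal/mol. In electronic energy in the gas phase, the change from B3LYP-D3(BJ)/def2-SVP to ωB97X-D/6-311+G(d,p)//B3LYP-D3(BJ)/def2-SVP raises the barrier, counted from the reactant at its lowest located minimum, by 6.9 kcal/mol. The two ends now stand at a reaction energy of 17.8 kcal/mol in electronic energy between the separate, relaxed molecules of the two sides at ωB97X-D/6-311+G(d,p)//B3LYP-D3(BJ)/def2-SVP in the gas phase.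

Of the last two single points, which share one basis set with each other, the former comes to a barrier in electronic energy above the reactant at its lowest located minimum at M06-2X/def2-TZVP//B3LYP-D3(BJ)/def2-SVP in the gas phase that comes to 41.3 kcal/mol. In electronic energy in the gas phase, the change from B3LYP-D3(BJ)/def2-SVP to M06-2X/def2-TZVP//B3LYP-D3(BJ)/def2-SVP raises the barrier, counted from the reactant at its lowest located minimum, by 8.0 kcal/mol. Its figure for the two ends is a reaction energy of 18.2 kcal/mol in electronic energy between the separate, relaxed molecules of the two sides at M06-2X/def2-TZVP//B3LYP-D3(BJ)/def2-SVP in the gas phase. The latter comes to a barrier in electronic energy above the reactant at its lowest located minimum at ωB97M-V/def2-TZVP//B3LYP-D3(BJ)/def2-SVP in the gas phase that comes to 40.7 kcal/mol. In electronic energy in the gas phase, the change from B3LYP-D3(BJ)/def2-SVP to ωB97M-V/def2-TZVP//B3LYP-D3(BJ)/def2-SVP raises the barrier, counted from the reactant at its lowest located minimum, by 7.5 kcal/mol. For the two ends, the final single point yields a reaction energy of 17.9 kcal/mol in electronic energy between the separate, relaxed molecules of the two sides at ωB97M-V/def2-TZVP//B3LYP-D3(BJ)/def2-SVP in the gas phase.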